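In the azide `C[N:8]=[N+:2]=[N-:9]` a methyl group sits on the terminal nitrogen N8, the central nitrogen N2 bears the formal positive charge, and the other terminal nitrogen N9 bears the formal negative charge and carries no substituent. In the alkyne `c1coc([C:7]#[CH:3])n1` the triple bond joins C3, which carries a hydrogen, to C7, which carries an oxazole ring through the ring carbon that lies between that ring's oxygen and nitrogen. The product is the neutral triazole `C[n:8]1[n:2][n:9][c:7](-c2ncco2)[cH:3]1`. The step drawn here, read from left to right, is a 1,3-dipolar cycloaddition of an azide to an alkyne. Two bonds form, N8-C3 and N9-C7, and none breaks. The new ring runs N8, N2, N9, C7, C3 and back to N8. C3-C7, a triple bond in the alkyne, and N8-N2 and N2-N9, the two double bonds of the azide, are ring bonds in the product. The formal charges of N2 and N9 are absent from the product. The methyl group and the oxazole ring are substituents of the one triazole ring, with C3 between the atoms that bear them, and N2 and N9 stand side by side in that ring with no substituent. One set of geometries, optimised at B3LYP-D3(BJ)/def2-SVP, serves both levels; each reaction energy is taken between the separate, relaxed molecules of the two sides; the energies are electronic, in the gas phase. At B3LYP-D3(BJ)/def2-SVP this step's reaction energy is -78.3 kcal/mol; at B3LYP-D3(BJ)/def2-TZVP it is -70.7 kcal/mol; the shift is +7.6 kcal/mol. In this class, with 427 steps counted, the same change of level shifts the reaction energy by +8.2 kcal/mol in the median, by +7.1 kcal/mol to +9.3 kcal/mol in eight of ten; this step is among those counted and lies inside that span. Given a further step of the class, the class's rule gives that step's reaction energy at B3LYP-D3(BJ)/def2-TZVP as the one at B3LYP-D3(BJ)/def2-SVP plus 8.2 kcal/mol, with a margin of 1.1 kcal/mol (how far that span reaches from its median); the margin tells how well the one level can stand in for the other in this class, not how accurate either is. For this step the rule yields -78.3 kcal/mol plus 8.2 kcal/mol, that is -70.1 kcal/mol, against -70.7 kcal/mol at B3LYP-D3(BJ)/def2-TZVP; the difference, 0.6 kcal/mol, is inside the margin.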